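Look at this step with me, and keep your eye on the labels: `c1cc(-[c:1]2cc[c:3]([O:10][CH2:7][CH:9]=[CH2:2])[cH:5][cH:11]2)ccn1>>C1=C[C:1](c2ccncc2)=[CH:11][C@H:5]([CH2:2][CH:9]=[CH2:7])[C:3]1=[O:10]`.

The forecaster thought of the ring bearing the oxygen at once, and it reasoned that losing an aromatic ring would make this step costly.

Before you follow that thought any further, read the structures for yourself. The step drawn here, read from left to right, is a Claisen-type [3,3]-sigmatropic rearrangement of an allyl vinyl or allyl aryl ether, sulfide or amine. What is joined to what? On the left, C3 of a six-carbon ring carries O10, and O10 carries the allyl chain C7, C9, C2, with its double bond between C9 and C2. C5 stands next to C3 in the ring, C11 stands next to C5, and the pyridine ring sits on C1, three ring bonds away from C3.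

What has to change? C5-C2 forms and O10-C7 breaks. C3-O10 rises to a double bond, and C7-C9 rises to a double bond as well. C9-C2 drops to a single bond. In the ring, C5-C3 and C5-C11 drop to single bonds, while C11-C1 rises to a double bond. Now trace the six atoms involved: O10, C7, C9, C2, C5, C3.

What about the height of the climb? The forecaster argued that a boat arrangement of those six atoms would cost more than a chair. It reasoned that poorer overlap at the forming bond would add to the cost. It thought that repulsion between the filled orbitals of the two fragments would add to it too. It also thought that the pyridine ring on C1 would nudge the barrier upward a little.

And where on the path should the transition state stand? The forecaster reasoned that the loss of the aromatic ring would push it toward a central geometry. It expected O10-C7 to be well stretched there and C5-C2 to be substantially advanced.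

Now you can turn to the calculation, with a word on how its energies count: unless something else is named, barriers are counted from the minimum at the reactant end of the path and given in electronic energy, in the gas phase, at ωB97M-V/def2-TZVP//B3LYP-D3(BJ)/def2-SVP. The path computed for this step runs through the boat saddle point, though the chair is lower in energy.

How high is the climb? The calculation gives a barrier of 44.8 kcal/mol above the minimum at the reactant end of the path, in electronic energy at ωB97M-V/def2-TZVP//B3LYP-D3(BJ)/def2-SVP in the gas phase. The blind forecast of 38.0 kcal/mol for the barrier in electronic energy above the minimum at the reactant end of the path at ωB97M-V/def2-TZVP//B3LYP-D3(BJ)/def2-SVP in the gas phase came out 6.8 kcal/mol too low.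

The other end of the path comes with a reaction energy of 11.3 kcal/mol between the minima at the two ends of the path, in electronic energy at ωB97M-V/def2-TZVP//B3LYP-D3(BJ)/def2-SVP in the gas phase.

Next, the geometry. What does the forming bond look like? The optimised structures give a C5-C2 distance of 1.57 Å at the product end of the path and a C5-C2 distance of 2.28 Å at the transition state. The forecast of 2.25 Å for C5-C2 came out 0.03 Å too short, which counts as a hit.

And the bond that breaks? Here the path has an O10-C7 distance of 1.42 Å at the reactant end of the path and an O10-C7 distance of 2.23 Å at the transition state. The forecast of 1.98 Å for O10-C7 came out 0.25 Å too short.

Now you need a scale for bonding: charges are IAO charges and bond orders are Wiberg bond orders in the IAO basis, at B3LYP-D3(BJ)/def2-SVP. The two reacting bonds carry a bond order of 0.34 for C5-C2 at the transition state and a bond order of 0.23 for O10-C7. At the oxygen and along the allyl chain stand a bond order of 1.49 for C3-O10, a bond order of 1.55 for C7-C9 and a bond order of 1.42 for C9-C2. On the carbons of the ring stand a bond order of 1.16 for C5-C3, a bond order of 1.30 for C5-C11 and a bond order of 1.50 for C11-C1.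

What do the charges show? At the oxygen the path has O10 with a charge of -0.33 e at the reactant end of the path and O10 with a charge of -0.45 e at the transition state. On the allyl side it has C7 with a charge of -0.04 e at the reactant end of the path and C7 with a charge of -0.16 e at the transition state.

How does the path run? The path runs in one stage, and along the path O10-C7 changes before C5-C2.

How far has each bond come? C5-C2 has covered 36% of the way to its product bond order at the transition state, and O10-C7 has covered 76% of the way to its product bond order. The calculation attaches to this a synchronicity of 0.64 at the transition state. On average the two forming and breaking bonds stand at 56% of their change in bond order at the transition state. The blind forecast that the transition state would be central holds: this is a central transition state.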